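`O=[N+]([O-])c1cccc([N:4]=[N+:7]=[N-:1])c1.N#CC[CH:6]=[CH2:8]`

The azide chain runs N4, N7, N1, and N4 is bonded to a benzene ring that carries a nitro group in the meta position. The alkene is C6-C8: C8 is a terminal methylene end, and C6 bears one hydrogen and a cyanomethyl group. The step is drawn as `O=[N+]([O-])c1cccc([N:4]=[N+:7]=[N-:1])c1.N#CC[CH:6]=[CH2:8]>>N#CC[C@H:6]1[N:4](c2cccc([N+](=O)[O-])c2)[N:7]=[N:1][CH2:8]1`. Partner A is `[N-:1]=[N+:7]=[N:4]c1cccc([N+](=O)[O-])c1`, which bears N1, N4 and N7, and partner B is `[CH2:8]=[CH:6]CC#N`, which bears C6 and C8. As drawn, from left to right, this step is a 1,3-dipolar cycloaddition of an azide to an alkene.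

Two new bonds form, N4-C6 and N1-C8. C6-C8 drops to a single bond. N4-N7 drops to a single bond as well. The product holds a five-membered ring. In it N4 keeps the aromatic ring and stands next to C6, which keeps the cyanomethyl group.

The forecaster reasoned that the nitro group makes the azide the electrophilic partner. It mistook N1 for the nucleophilic end, which in an azide is the substituted nitrogen, here N4, and reasoned that N1 pairs with the terminal carbon C8. The N1-C8 bond should therefore be the shorter and the further along, and N4-C6 should trail at the substituted carbon. The forecaster judged that neither partner carries strong activation and that the nitro group would trim the barrier slightly.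

What does the saddle point look like? The calculation locates it with a single imaginary frequency of 383i cm-1, and the path runs in one stage. The optimised structure has 2.18 Å for N4-C6 and 2.07 Å for N1-C8 at the transition state. The forecast of 2.30 Å for N4-C6 proved 0.12 Å too long, which counts as a hit. The forecast of 2.05 Å for N1-C8 proved 0.02 Å too short, which counts as a hit. For comparison, the path closes with N4-C6 at 1.46 Å at the product end of the path and N1-C8 at 1.48 Å.

The charges are IAO charges and the bond orders are of Wiberg's kind, in the IAO basis, at B3LYP-D3(BJ)/def2-SVP. On that measure, how far has each bond come? N4-C6 stands at 32% of its change in bond order at the transition state, and N1-C8 stands at 41% of its change in bond order. Concerning the relative standing of these two bonds, the blind forecast that N1-C8 would be further along than N4-C6 at the transition state has the numbers leaning in its favour: they put N1-C8 ahead, though not by enough on every measure for a firm call. The old bonds of the two partners carry a C6-C8 bond order of 1.53 at the transition state and an N4-N7 bond order of 1.37. The two forming bonds have made 36% of their change in bond order on average, and the saddle point is early.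

Which pairing of frontier orbitals lies closer? The gap from the HOMO of partner B to the LUMO of partner A at B3LYP-D3(BJ)/def2-SVP, 5.0 eV, is smaller than the gap from the HOMO of partner A to the LUMO of partner B at B3LYP-D3(BJ)/def2-SVP, 6.8 eV.

The energies come next. Here the level is ωB97M-V/def2-TZVP//B3LYP-D3(BJ)/def2-SVP in the gas phase, energies are told in free energy (harmonic, 1 M) and a barrier is measured from the complex of the two partners, save where something else is named. What does it cost to bend each partner into shape? The electronic distortion energy of partner B at B3LYP-D3(BJ)/def2-SVP in the gas phase, 8.4 kcal/mol, is smaller than that of partner A, 22.9 kcal/mol. How high is the step itself? On the geometries optimised at B3LYP-D3(BJ)/def2-SVP, the saddle point's and those of the minima on both sides, the barrier in free energy (harmonic, 1 M) above the complex of the two partners in the gas phase comes to 22.1 kcal/mol at B3LYP-D3(BJ)/def2-SVP, 24.4 kcal/mol at B3LYP-D3(BJ)/def2-TZVP, 25.0 kcal/mol at M06-2X/6-31G(d), 26.4 kcal/mol at ωB97X-D/6-311+G(d,p) and 27.1 kcal/mol at ωB97M-V/def2-TZVP. The blind forecast of 26.0 kcal/mol for the barrier in free energy (harmonic, 1 M) above the complex of the two partners at ωB97M-V/def2-TZVP//B3LYP-D3(BJ)/def2-SVP in the gas phase proved 1.1 kcal/mol too low, which counts as a hit. Where does the step end? The calculation closes the path with a reaction energy that comes to -18.0 kcal/mol in free energy (harmonic, 1 M) between the minima at the two ends of the path at ωB97M-V/def2-TZVP//B3LYP-D3(BJ)/def2-SVP in the gas phase.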